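Bonds to make in `C[N+:9](=[CH2:7])[N-:1]C(=O)C(F)(F)F.CC(=O)[C:4]#[CH:3]>>CC(=O)[C:4]1=[CH:3][CH2:7][N:9](C)[N:1]1C(=O)C(F)(F)F`: C7-C3 and N1-C4. The step drawn here, read from left to right, is a 1,3-dipolar cycloaddition of an azomethine imine to an alkyne. Left side, molecule one: the azomethine imine `C[N+:9](=[CH2:7])[N-:1]C(=O)C(F)(F)F`. N9 carries the formal plus charge, a methyl group and a double bond to C7, which is a methylene end. N1 carries the formal minus charge and is bonded to N9; its other substituent is a trifluoroacetyl group, attached through the carbonyl carbon. Molecule two: the alkyne `CC(=O)[C:4]#[CH:3]`, a methyl ketone with a carbon-carbon triple bond. C3 is the terminal alkyne carbon, with one hydrogen on it. C4 is the internal alkyne carbon and bears the acetyl group. Right side: one neutral molecule, `CC(=O)[C:4]1=[CH:3][CH2:7][N:9](C)[N:1]1C(=O)C(F)(F)F`, with a five-membered ring made of C4, C3, C7, N9 and N1. C7-C3 ties the methylene carbon to the terminal alkyne carbon. N1-C4 ties the acylated nitrogen to the acetyl-bearing carbon. No bond breaks outright as drawn. C7-N9 drops to a single bond, and the formal charges on N9 and N1 are gone. C3-C4, triple on the left, is a double bond in the ring.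

Each reaction energy is taken between the separate, relaxed molecules of the two sides; the comparison is of electronic energies in the gas phase; the geometries come from B3LYP-D3(BJ)/def2-SVP and stay the same at both levels. This step's reaction energy is -63.6 kcal/mol at B3LYP-D3(BJ)/def2-SVP and -53.6 kcal/mol at B3LYP-D3(BJ)/def2-TZVP: a shift of +10.0 kcal/mol. Within the class, over 448 counted steps, the same change of level shifts the reaction energy by +9.2 kcal/mol in the median, by +8.2 kcal/mol to +10.2 kcal/mol in eight of ten; this step, one of those counted, lies inside that span. Given a further step of the class, the estimate of the reaction energy at B3LYP-D3(BJ)/def2-TZVP is the value at B3LYP-D3(BJ)/def2-SVP plus 9.2 kcal/mol, with a margin of 1.0 kcal/mol, as far as that span reaches from the median; what the margin covers is the shift's spread among the counted steps, not the error of either level. On this step: -63.6 kcal/mol plus 9.2 kcal/mol gives -54.4 kcal/mol, where B3LYP-D3(BJ)/def2-TZVP gives -53.6 kcal/mol; the difference, 0.8 kcal/mol, is inside the margin; the rule aside, 10.0 kcal/mol separates the value at B3LYP-D3(BJ)/def2-SVP from the value at B3LYP-D3(BJ)/def2-TZVP.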